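Each reacting atom in `O=S(=O)(c1ccccc1)[N:8]=[N+:2]=[N-:6].N#C/[CH:9]=[CH:5]/C#N>>N#C[C@@H:9]1[N:8](S(=O)(=O)c2ccccc2)[N:2]=[N:6][C@H:5]1C#N` has a group on it or next to it that can be read off the drawing: a phenylsulfonyl group stands on N8 of the azide, and one cyano group each stands on C9 and C5 of the alkene. The step drawn here, read from left to right, is a 1,3-dipolar cycloaddition of an azide to an alkene. In `[N-:6]=[N+:2]=[N:8]S(=O)(=O)c1ccccc1` the three nitrogens form an unbranched chain: sulfur is bonded to N8, N8 to N2 and N2 to N6, with a formal positive charge on N2 and a formal negative charge on N6. In `N#C/[CH:9]=[CH:5]/C#N`, C9 and C5 are joined by a double bond drawn E, and each of the two carbons carries one hydrogen beside its cyano group. Two bonds form: N8-C9 forms between the nitrogen that bears the sulfonyl group and one alkene carbon, and N6-C5 forms between the terminal nitrogen and the other alkene carbon. In the same step, C9-C5 drops to a single bond, and N8-N2 drops to a single bond. At the saddle point the reacting atoms form a ring of five atoms. The product `N#C[C@@H:5]1[N:6]=[N:2][N:8](S(=O)(=O)c2ccccc2)[C@H:9]1C#N` has a ring of five atoms, in which N2 and N6 are joined by a double bond and neither bears a formal charge. In that product N8 has three neighbours, sulfur, N2 and C9, and C9 and C5 are drawn as stereocentres, each bonded to hydrogen, a cyano carbon and two ring atoms. Each barrier stands above the separated molecules; nothing was optimised in a solvent model: the gas-phase geometries are kept, and the energy in such a model is computed on them as they are; every barrier here is an electronic energy at B3LYP-D3(BJ)/def2-SVP. This step's barrier is 14.4 kcal/mol in the gas phase and 15.8 kcal/mol in a conductor-like polarizable continuum model of toluene: a change of +1.4 kcal/mol. Across the 759 steps counted in this class, eight of ten shifts lie from +0.4 kcal/mol to +1.6 kcal/mol, around a median of +0.9 kcal/mol; this step, itself counted, lies within that span. As for a further step of this class, to get the barrier in the conductor-like model of toluene, add 0.9 kcal/mol to the one in the gas phase; the margin that goes with the estimate is 0.7 kcal/mol (so far does the span reach from its median); such a margin leaves the continuum model's own error aside; at 0.7 kcal/mol the margin is over half of the median's 0.9 kcal/mol: the rule says which way the barrier shifts rather than how far. Carried out on this step, the rule gives 14.4 kcal/mol plus 0.9 kcal/mol, that is 15.3 kcal/mol, beside 15.8 kcal/mol computed in the conductor-like model of toluene, and that leaves 0.5 kcal/mol, inside the margin; had nothing been added, 1.4 kcal/mol would lie between the two.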